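The reaction to work through: `CN(C)[C:8]([O:9][CH2:6][C:3](c1ccccc1)=[CH2:7])=[S:4]>>CN(C)[C:8](=[O:9])[S:4][CH2:7][C:3](c1ccccc1)=[CH2:6]`. Next to the reacting atoms, the drawing has a dimethylamino group on C8 and a phenyl ring on C3. Everything else in the reactant hangs from or between those two carbons. C8 is a thiocarbonyl carbon: it holds S4 by a double bond and O9 by a single bond, and the dimethylamino nitrogen is its third partner. O9 carries the methylene C6, C6 is joined to C3, and C3 holds the terminal methylene C7 by a double bond. The reactant is an allyl unit tied through oxygen to that thiocarbonyl carbon, with the phenyl ring on the allyl unit's middle carbon.

Now the step itself, drawn as a single move around a ring of six atoms: S4, C8, O9, C6, C3 and C7, in a chair shape at the transition state. O9-C6 breaks, and S4-C7 forms, which puts the allyl unit on sulfur in the product. C8-O9 rises to a double bond, leaving C8 a carbonyl carbon, and S4-C8 drops to a single bond. In the allyl unit, C3-C7 drops to a single bond and C6-C3 rises to a double bond, with C6 now the terminal methylene.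

The numbers of 34 reactions of our own computing, each, as drawn, a [3,3] rearrangement of an O-allylic thiono compound to the S-allylic thiolo compound, drawn as one step, stand together on a card (a summary in numbers, counted over reactions of one class) of this reaction's class; without exception they start from an O-allylic S-methyl xanthate, N,N-dimethylthionocarbamate, O-methyl thionocarbonate or thionoacetate whose allyl part bears one group, an aromatic ring, on the middle carbon, an O-allyl S-aryl xanthate, or an O-allyl thionoester with an aromatic ring on the thiocarbonyl carbon; of each the card counts the path that passes through a chair-shaped saddle point. Electronic energies throughout, at ωB97M-V/def2-TZVP//B3LYP-D3(BJ)/def2-SVP in the gas phase; barriers are measured from the minimum at the reactant end of the path. From 20.8 kcal/mol to 32.6 kcal/mol run the middle eight tenths of the card's barriers; the median of all is 24.4 kcal/mol. Estimating each member by the median of all the others gives a mean absolute error of 3.7 kcal/mol, and 47% of the members come out within two kcal/mol. The other members' median gives this reaction 24.0 kcal/mol. This reaction's barrier from the calculation itself is 33.2 kcal/mol. This barrier lies over the upper end of the span in which eight of ten of the card's barriers lie. At 9.2 kcal/mol too low, the estimate's miss is larger than the card's mean error of 3.7 kcal/mol. At the saddle point, S4-C7 spans 2.55 Å to 2.68 Å over the card's middle eight tenths, is estimated at 2.59 Å and calculated at 2.55 Å; O9-C6 spans 1.88 Å to 1.92 Å over the card's middle eight tenths, is estimated at 1.91 Å and calculated at 1.87 Å.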